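Do the two new bonds of this ring change together along the path, or does one of them come first? The step as drawn is `COC(=O)[CH:5]=[N+:3]=[N-:7].C[CH:6]=[S:2]>>COC(=O)[C@H:5]1[N:3]=[N:7][C@H:6](C)[S:2]1`. As drawn, from left to right, this step is a 1,3-dipolar cycloaddition of a diazo compound to a thiocarbonyl group. Partner A is `COC(=O)[CH:5]=[N+:3]=[N-:7]`, which bears N3, C5 and N7, and partner B is `C[CH:6]=[S:2]`, which bears S2 and C6.

Start with the structures. C5 carries the ester group and one hydrogen and is joined to N3, which is joined in turn to the terminal N7. C6 carries the methyl group and one hydrogen and is double-bonded to S2. The product contains a ring of five atoms: C5, N3, N7, C6 and S2. Two bonds form, C5-S2 and N7-C6. C5-N3 drops to a single bond, and S2-C6 drops to a single bond. N3-N7 is drawn double on both sides of the arrow, while the formal charges on N3 and N7 are absent from the product. The ester group thus stands on the carbon that gains the sulfur, and the methyl group on the carbon that gains the nitrogen. How long are the two new bonds at the saddle point, and how far has each come? Which partner gives electrons? How high is the barrier, and where does the step end?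

The optimised saddle point has 2.46 Å for C5-S2 and 2.14 Å for N7-C6 at the transition state. For comparison, the path ends with C5-S2 at 1.84 Å at the product end of the path and N7-C6 at 1.47 Å. The bond orders are of Wiberg's kind, in the IAO basis and the charges are IAO charges, at B3LYP-D3(BJ)/def2-SVP. The bond order of C5-S2 at the transition state, 0.33, and that of N7-C6, 0.36, are about the same, and N7-C6 and C5-S2 are about equally far along at the transition state. On average the two forming bonds stand at 35% of their change in bond order at the transition state, and the transition state is early. Among the bonds already present, the structure has a C5-N3 bond order of 1.29 at the transition state, an S2-C6 bond order of 1.53 and an N3-N7 bond order of 2.27. The opening question now has its answer: along the path N7-C6 and C5-S2 change together, and along the path the bonds change in one stage.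

Now the electrons. In the frontier orbitals, the gap from the HOMO of partner B to the LUMO of partner A at B3LYP-D3(BJ)/def2-SVP, 4.0 eV, is smaller than the gap from the HOMO of partner A to the LUMO of partner B at B3LYP-D3(BJ)/def2-SVP, 4.7 eV. In the charges, partner A has given up 0.12 e of charge at the transition state. At the ester-bearing carbon, the path runs from -0.28 e on C5 at the reactant end of the path to -0.16 e on C5 at the transition state.

That leaves the energies. Barriers are counted from the complex of the two partners; unless something else is named they are given in enthalpy, in the gas phase, at ωB97M-V/def2-TZVP//B3LYP-D3(BJ)/def2-SVP. In the calculation, the barrier in enthalpy above the complex of the two partners in the gas phase, always with the saddle point and the minima on both sides as optimised at B3LYP-D3(BJ)/def2-SVP, comes to 11.2 kcal/mol at B3LYP-D3(BJ)/def2-SVP, 10.8 kcal/mol at M06-2X/6-31G(d), 8.8 kcal/mol at PBE0-D3(BJ)/def2-TZVP, 14.0 kcal/mol at ωB97X-D/def2-TZVP and 11.8 kcal/mol at ωB97M-V/def2-TZVP. For the step as a whole, the calculation gives a reaction energy in enthalpy between the minima at the two ends of the path at ωB97M-V/def2-TZVP//B3LYP-D3(BJ)/def2-SVP in the gas phase that comes to -24.8 kcal/mol.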